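Acetamido member: `CC(=O)N/[C:7](=[CH:1]/[CH:2]=[CH2:4])[CH:6]=[CH2:5]>>CC(=O)N[C:7]1=[CH:6][CH2:5][CH2:4][CH:2]=[CH:1]1`. 3-cyanophenyl member: `N#Cc1cccc(/[C:7](=[CH:1]/[CH:2]=[CH2:4])[CH:6]=[CH2:5])c1>>N#Cc1cccc([C:7]2=[CH:6][CH2:5][CH2:4][CH:2]=[CH:1]2)c1`.

Each of the two reactions drawn here, read from left to right, is a 6 pi electrocyclic ring closure.

In both reactions the same six carbons react: an open conjugated triene chain runs C5, C6, C7, C1, C2, C4, and its two ends, C4 and C5, are methylene ends. C4-C5 forms, and this new bond closes a six-membered ring. No single bond of the reactant breaks. C6-C5, C1-C7 and C4-C2, drawn double in the reactant, each drop to a single bond, while C2-C1 and C7-C6 each rise to a double bond. The two members differ in one group, and it sits on C7. In the acetamido member, C7 carries the nitrogen of an acetamido group, whose carbonyl carbon bears a methyl group. In the 3-cyanophenyl member, C7 carries a benzene ring, with a cyano group meta to the point of attachment. C7 is neither end of the new bond: C6 lies between it and C5, and C1 and C2 lie between it and C4. Each product is a cyclohexadiene with ring double bonds at C7-C6 and C2-C1, methylene carbons at C5 and C4, and the group still on C7.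

At 1.0 kcal/mol or less a gap counts as too close to call; the geometries come from B3LYP-D3(BJ)/def2-SVP for both levels; a barrier means, for both members, the height above the reactant at its lowest located minimum; the kind of energy and the medium stay the same throughout: electronic energy, in the gas phase.

At B3LYP-D3(BJ)/def2-SVP the calculation gives 27.9 kcal/mol for the acetamido member and 26.6 kcal/mol for the 3-cyanophenyl member: the 3-cyanophenyl member has the lower barrier, by 1.3 kcal/mol.

For the acetamido member the barrier at ωB97M-V/def2-TZVP is 29.7 kcal/mol, for the 3-cyanophenyl member it is 29.2 kcal/mol: the two lie 0.5 kcal/mol apart, too close to call.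

Going from B3LYP-D3(BJ)/def2-SVP to ωB97M-V/def2-TZVP, the barrier of the acetamido member moves by +1.8 kcal/mol, that of the 3-cyanophenyl member by +2.6 kcal/mol; the 3-cyanophenyl member's barrier less the acetamido member's makes a gap of -1.3 kcal/mol before the change and of -0.5 kcal/mol after, a move of 0.8 kcal/mol.

For the 108 pairs counted in this class, which 88 reactions make up, the median size of a barrier's move is 2.4 kcal/mol, that of a gap's move 0.7 kcal/mol; 1.4 kcal/mol or less is the move of eight gaps in ten; where the gap is called at B3LYP-D3(BJ)/def2-SVP, in 74 pairs, the order holds at ωB97M-V/def2-TZVP in 47, turns in none and is too close to call in 27; the count takes in this pair too.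

If a further pair of this class is in question, carry the gap over from B3LYP-D3(BJ)/def2-SVP to ωB97M-V/def2-TZVP unchanged and allow 1.4 kcal/mol, which covers eight cases of ten; a barrier by itself moves by 2.4 kcal/mol in the median, at least twice as far as a gap (0.7 kcal/mol); the 1.4 kcal/mol comes from the spread of the gaps' moves and says nothing of the error of either level.

For this pair the gap's move is 0.8 kcal/mol: within the 1.4 kcal/mol that covers eight cases of ten; the pair's order, called at B3LYP-D3(BJ)/def2-SVP, comes too close to call at ωB97M-V/def2-TZVP.

How often such an estimate holds was counted on some computed cases of the class; for further cases it may hold less often.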